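Take `C[C:9](=[CH2:8])[C:4](C)=[O:1].C1C[CH:2]=[CH:7]O1>>C[C:9]1=[C:4](C)[O:1][C@H:2]2CCO[C@H:7]2[CH2:8]1`: the bonds to make are C8-C7 and O1-C2, and the bonds to give up are the double bonds C8-C9, C4-O1 and C7-C2, each of which drops to a single bond. As drawn, from left to right, this step is a hetero-Diels-Alder reaction of a heterodiene with an alkene. The heterodiene on the left is the enone `[CH2:8]=[C:9](C)[C:4](C)=[O:1]`, a methyl ketone: C4 carries a methyl group and the carbonyl oxygen O1, and it is joined to C9. C9 carries a second methyl group and the terminal methylene carbon C8. The alkene is the dihydrofuran `[CH:2]1=[CH:7]OCC1`, a five-membered ring with one oxygen. Each of its two double-bonded carbons carries one hydrogen; C7 is bonded to the ring oxygen, and C2 to a ring methylene. On the right stands one molecule, `C[C:9]1=[C:4](C)[O:1][C@H:2]2CCO[C@H:7]2[CH2:8]1`, with two fused rings. The new ring contains O1, C4, C9, C8, C7 and C2, and it shares the C7-C2 bond with the old ring. C9-C4 rises to a double bond, with a methyl group on each end. C8 is now a methylene between C9 and C7, and O1 is an ether oxygen linking C4 and C2. C2 and C7, the ring-fusion carbons, are stereocentres in the drawing, each bearing one oxygen. By reaction energy is meant the difference between the separate, relaxed molecules of the two sides; one set of geometries, optimised at B3LYP-D3(BJ)/def2-SVP, serves both levels; the comparison is of electronic energies in the gas phase. For this step the calculation gives a reaction energy of -27.8 kcal/mol at B3LYP-D3(BJ)/def2-SVP and of -20.2 kcal/mol at B3LYP-D3(BJ)/def2-TZVP: the reaction energy shifts by +7.6 kcal/mol. In this class, with 174 steps counted, shifts run from +6.6 kcal/mol to +7.9 kcal/mol in eight cases of ten, with a median of +7.1 kcal/mol; this step is among those counted and lies inside that span. For a further step of this class, its reaction energy at B3LYP-D3(BJ)/def2-SVP plus 7.1 kcal/mol stands for the one at B3LYP-D3(BJ)/def2-TZVP; the margin is 0.8 kcal/mol, as far as that span reaches from the median; it is the shift's spread that the margin measures: how near either level comes to the true value is another matter. This step by the rule: -27.8 kcal/mol plus 7.1 kcal/mol comes to -20.7 kcal/mol, where B3LYP-D3(BJ)/def2-TZVP gives -20.2 kcal/mol, 0.5 kcal/mol away, inside the margin.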